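Which bonds have to be made and broken in `O=[C:3]=[CH:4]Cl.C1C[CH:8]=[CH:7]O1>>O=[C:3]1[C@H:4](Cl)[C@H:8]2CCO[C@@H:7]12`, and how high is the barrier of this step?

The step drawn here, read from left to right, is a [2+2] cycloaddition of a ketene with an alkene to a cyclobutanone.

Two bonds have to be made: C4-C8 and C3-C7. Nothing has to be broken outright: C4-C3 drops to a single bond, and C7-C8 drops to a single bond. Let us take each molecule as drawn, so that you can see where these changes fall.

The ketene is `O=[C:3]=[CH:4]Cl`. C3 is its central carbon, doubly bonded to the oxygen and to C4, and it carries no hydrogen. C4 is the end carbon and bears one chlorine and one hydrogen. The alkene is `C1C[CH:8]=[CH:7]O1`, a five-membered ring made of one oxygen, two methylene groups and the two alkene carbons. C7 and C8 are those alkene carbons, each with one hydrogen. C7 is bonded to the ring oxygen, and C8 is bonded to one of the methylene groups.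

The new bond C3-C7 therefore joins the central ketene carbon to the alkene carbon that bears the oxygen. The new bond C4-C8 joins the carbon that bears the chlorine to the alkene carbon that bears the methylene group.

The product is `O=[C:3]1[C@H:4](Cl)[C@H:8]2CCO[C@@H:7]12`. Its new four-membered ring of C3, C4, C8 and C7 shares the C7-C8 bond with the five-membered ring, and C3 is now a ring ketone carbon. C4, C7 and C8 are each drawn with a defined configuration.

In this class two molecules meet at the saddle point; level, geometries and harmonic frequencies: B3LYP-D3(BJ)/def2-SVP, gas phase; both barriers count from the separated molecules. The energy that vibrations keep at absolute zero, the zero-point energy, differs between starting point and saddle point: that difference is added. In electronic energy 16.4 kcal/mol, with zero-point energy 17.7 kcal/mol: this reaction's correction comes to +1.3 kcal/mol. In the 86 reactions counted for this class the median correction is +1.4 kcal/mol, four in five from +0.9 kcal/mol to +1.9 kcal/mol. A margin of 0.5 kcal/mol around the electronic barrier plus 1.4 kcal/mol took in at least four in five of these reactions: keep it for a further reaction. For this reaction the sum is 17.8 kcal/mol, the computed barrier 17.7 kcal/mol: a gap of 0.1 kcal/mol, inside the margin.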